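The forecaster of this step could see the structures and the bonds that change, and it could see no number of the calculation. The reaction as drawn is `O=[C:7](O)[CH3:4].C=[C:9]=[CH:1]C>>C=[C:9]([CH:1](C)[C:7](=O)O)[CH3:4]`. Partner A is `[CH3:4][C:7](=O)O`, which bears C4 and C7, and partner B is `C=[C:9]=[CH:1]C`, which bears C1 and C9. In partner A, C4 is the methyl carbon and C7 the carboxyl carbon, joined by a single bond. In partner B, C9 is the central carbon of the allene and C1 is its neighbour carrying a methyl group. C4-C7 breaks, while C4-C9 and C7-C1 form, and C1-C9 drops to a single bond. The atoms C4, C7, C1 and C9 make up the ring of four atoms at the transition state.

The forecaster reasoned that the methyl carbon C4 would have no lone pair or pi system to support its partial bonds. It expected two long, weak contacts at once in the ring. The forecaster thought that the carbonyl group on C7 would help only slightly. Its pi system could accept a little electron density as C7 began to bond to C1. The forecaster argued that C9 would readily accept the migrating methyl group. The methyl group on C1 should also help the new bond a little. The forecaster concluded that these aids would do little against the barrier. For the geometry the forecaster pictured C4 roughly midway between C7 and C9. It reasoned that the step would release energy overall, because two sigma bonds would form and one sigma bond and one pi bond would break. The forecaster expected C4-C7 to be stretched and C4-C9 to be slightly longer. The transition state should then be central, leaning toward neither end of the path.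

For the energies, barriers are counted from the complex of the two partners; unless something else is named they are given in electronic energy, in the gas phase, at M06-2X/def2-TZVP//B3LYP-D3(BJ)/def2-SVP. The saddle point has a single imaginary frequency of 1058i cm-1, and the path has a single stage. Overall the step has a reaction energy in electronic energy between the minima at the two ends of the path at M06-2X/def2-TZVP//B3LYP-D3(BJ)/def2-SVP in the gas phase that comes to -30.3 kcal/mol. How high is the climb to the saddle point? On the geometries optimised at B3LYP-D3(BJ)/def2-SVP, the saddle point's and those of the minima on both sides, the barrier in electronic energy above the complex of the two partners in the gas phase comes to 90.7 kcal/mol at B3LYP-D3(BJ)/def2-SVP, 91.0 kcal/mol at ωB97M-V/def2-TZVP and 91.7 kcal/mol at M06-2X/def2-TZVP. The blind forecast of 75.0 kcal/mol for the barrier in electronic energy above the complex of the two partners at M06-2X/def2-TZVP//B3LYP-D3(BJ)/def2-SVP in the gas phase came out 16.7 kcal/mol too low.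

How is the cost of reaching that shape divided between the partners? The electronic distortion energy of partner B at B3LYP-D3(BJ)/def2-SVP in the gas phase, 19.4 kcal/mol, is smaller than that of partner A, 65.6 kcal/mol. Between them the calculation places an electronic interaction energy of 0.7 kcal/mol between the two distorted partners at the transition state at B3LYP-D3(BJ)/def2-SVP in the gas phase.

What does the ring look like at the saddle point? The bond that breaks begins with C4-C7 at 1.50 Å at the reactant end of the path and stands at the saddle point with C4-C7 at 1.80 Å at the transition state. The forecast of 2.15 Å for C4-C7 came out 0.35 Å too long. For the contact between the methyl carbon and the central allene carbon, the path closes on C4-C9 at 1.51 Å at the product end of the path, against C4-C9 at 2.26 Å at the transition state. The forecast of 2.25 Å for C4-C9 came out 0.01 Å too short, which counts as a hit. The third bond has C7-C1 at 1.52 Å at the product end of the path. C7-C1 at the transition state, 1.63 Å, is shorter than C4-C7, 1.80 Å. C7-C1 at the transition state, 1.63 Å, is shorter than C4-C9, 2.26 Å.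

Where does the charge go? For these quantities, the charges are IAO charges and the bond orders are of Wiberg's kind, in the IAO basis, at B3LYP-D3(BJ)/def2-SVP. Partner A has taken up 0.36 e of charge at the transition state, and partner B has given up 0.36 e of charge at the transition state. On the atoms, C9 carries a charge of 0.02 e on C9 at the reactant end of the path and a charge of 0.23 e on C9 at the transition state. C4 carries a charge of -0.44 e on C4 at the reactant end of the path and a charge of -0.51 e on C4 at the transition state.

Which motion carries the system across the saddle point? C4-C7 makes up 59% of the stretching of the three forming and breaking bonds in the imaginary mode. In the same mode, C7-C1 makes up 25% of the stretching of the three forming and breaking bonds in the imaginary mode. The remaining share is given by this clause: C4-C9 makes up 16% of the stretching of the three forming and breaking bonds in the imaginary mode.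

How far has each bond come? The optimised saddle point holds a bond order of 0.73 for C7-C1 at the transition state, a bond order of 0.63 for C4-C7 and a bond order of 0.23 for C4-C9. The link between the two allene carbons has a bond order of 1.17 for C1-C9. C7-C1 has made 77% of its change in bond order. C4-C7 has made 36% of its change in bond order. C4-C9 has made 22% of its change in bond order. C7-C1 is further along than C4-C7 at the transition state, and at the transition state, C4-C9 is less advanced than C7-C1. Along the path C7-C1 changes before C4-C9, and along the path C7-C1 changes before C4-C7. The three forming and breaking bonds have made 45% of their change in bond order on average at the transition state, and the computed structure has a synchronicity of 0.64 at the transition state. On its place along the path, the blind forecast that the transition state would be central holds: the transition state is central.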